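`C[c:9]1[n:3][n:10][cH:4][n:7][n:11]1.C1CC([CH:2]=[CH2:5])C1`

Two bonds have to be made: C9-C5 and C4-C2. Both run between the six-membered ring of `C[c:9]1[n:3][n:10][cH:4][n:7][n:11]1` and the vinyl group of `[CH2:5]=[CH:2]C1CCC1`. C9 is the ring carbon that bears the methyl group and C4 is the ring carbon that bears hydrogen. C5 is the methylene end of the alkene, and C2 is its other carbon, the one that carries the cyclobutane ring. No bond breaks outright. C5-C2 drops to a single bond. Inside the ring, C9-N3, C9-N11, N7-C4 and N10-C4 drop to single bonds, while N3-N10 and N11-N7 rise to double bonds. In `C[C@:9]12[CH2:5][C@@H:2](C3CCC3)[C@H:4]([N:7]=[N:11]1)[N:10]=[N:3]2`, C9 and C4 are linked by three bridges of two atoms each: N3 and N10, N11 and N7, C5 and C2.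

As drawn, from left to right, this step is a Diels-Alder reaction of an azine with an alkene.

On which structures do the energies rest? The saddle point and the minima on both sides were optimised at B3LYP-D3(BJ)/def2-SVP in the gas phase, and every other level here is a single point on those structures.

Two questions stay open. How high is the barrier at each level, and how far does each value lie from the one at the geometry's own level?

Energies are given in electronic energy at B3LYP-D3(BJ)/def2-SVP in the gas phase, unless something else is named, and a barrier is counted from the separated molecules. The saddle point of this step presents a 7.6 kcal/mol barrier in electronic energy above the separated molecules at B3LYP-D3(BJ)/def2-SVP in the gas phase.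

Three single points remain, taking one functional with two basis sets and then another functional. The first of them yields a 17.1 kcal/mol barrier in electronic energy above the separated molecules at B3LYP/6-31G(d)//B3LYP-D3(BJ)/def2-SVP in the gas phase. The second yields an 18.0 kcal/mol barrier in electronic energy above the separated molecules at B3LYP/def2-SVP//B3LYP-D3(BJ)/def2-SVP in the gas phase. The third yields an 11.5 kcal/mol barrier in electronic energy above the separated molecules at ωB97M-V/def2-TZVP//B3LYP-D3(BJ)/def2-SVP in the gas phase.

Now the reaction energies, in the same order. The step from the two reactants to the bridged product starts with a -24.1 kcal/mol reaction energy in electronic energy between the separate, relaxed molecules of the two sides at B3LYP-D3(BJ)/def2-SVP in the gas phase. The first single point assigns it a -16.1 kcal/mol reaction energy in electronic energy between the separate, relaxed molecules of the two sides at B3LYP/6-31G(d)//B3LYP-D3(BJ)/def2-SVP in the gas phase. The second assigns it a -14.6 kcal/mol reaction energy in electronic energy between the separate, relaxed molecules of the two sides at B3LYP/def2-SVP//B3LYP-D3(BJ)/def2-SVP in the gas phase. The third assigns it a -27.5 kcal/mol reaction energy in electronic energy between the separate, relaxed molecules of the two sides at ωB97M-V/def2-TZVP//B3LYP-D3(BJ)/def2-SVP in the gas phase.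

How far, then, does each barrier lie from the value at the level of the geometry? For the first single point, set against B3LYP-D3(BJ)/def2-SVP, B3LYP/6-31G(d)//B3LYP-D3(BJ)/def2-SVP raises the barrier, counted from the separated molecules, by 9.5 kcal/mol, both in electronic energy in the gas phase. For the second, set against B3LYP-D3(BJ)/def2-SVP, B3LYP/def2-SVP//B3LYP-D3(BJ)/def2-SVP raises the barrier, counted from the separated molecules, by 10.4 kcal/mol, both in electronic energy in the gas phase. And for the third, set against B3LYP-D3(BJ)/def2-SVP, ωB97M-V/def2-TZVP//B3LYP-D3(BJ)/def2-SVP raises the barrier, counted from the separated molecules, by 3.9 kcal/mol, both in electronic energy in the gas phase.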